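`CCOC(=O)[C:4]1=[CH:8][C:9](=O)[C@H:2]1Cl`

A: C4 carries the ester group and is double-bonded to C8, which bears one hydrogen. Next to C8 sits the ketone carbon C9, and C2 bears the chlorine and one hydrogen. C2 is joined to both C4 and C9, so these four carbons form a four-membered ring.

B: What does the drawing make of that ring?

A: The step is `CCOC(=O)[C:4]1=[CH:8][C:9](=O)[C@H:2]1Cl>>CCOC(=O)/[C:4]([CH:8]=[C:9]=O)=[CH:2]/Cl`.

B: Name it.

A: The step drawn here, read from left to right, is an electrocyclic ring opening of a cyclobutenone to a vinylketene.

B: Which bonds change?

A: C9-C2 breaks. C9-C8 rises to a double bond, and C4-C2 rises to a double bond. C8-C4 drops to a single bond. The chlorine stays on C2, now at the end of an open chain, and the ester group stays on C4.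

B: What would one expect of the barrier from these structures alone?

A: The forecaster reasoned that lone-pair donation from the chlorine into the breaking bond would lower the barrier. It reasoned that the ester group would extend conjugation in the open form and would lower the barrier somewhat. The forecaster thought that breaking a carbon-carbon sigma bond in a coupled twist would remain costly all the same.

B: And the shape of the path?

A: The forecaster reasoned that a ring going over to a floppy open chain should place the transition state near the middle of the path. The forecaster pictured the stretching and the twisting of the ends as one coupled motion, and it expected a path in one stage.

B: On what terms does the calculation report its numbers?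

A: Unless something else is named, an energy here is an electronic energy at B3LYP-D3(BJ)/def2-SVP in the gas phase, and a barrier is counted from the minimum at the reactant end of the path. Further, the charges are IAO charges and the bond orders are of Wiberg's kind, in the IAO basis.

B: Where does C9-C2 stand at the start of the stretch in which the bonds change?

A: 1% into the stretch of the path in which the bonds change, the electronic energy at B3LYP-D3(BJ)/def2-SVP in the gas phase stands at 10.4 kcal/mol above the minimum at the reactant end of the path; C9-C2 is 1.67 Å long (bond order 0.85).

B: Where does the transition state lie?

A: The transition state lies at 54% of the stretch of the path in which the bonds change. The blind forecast that the transition state would be central holds: judged by how far the bond change has come at the transition state, 58% (under 40% early, over 60% late), the transition state is central; the per cent of the stretch says where it lies on the way, which is another measure.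

B: How high is the barrier?

A: The calculation gives a barrier of 33.9 kcal/mol in electronic energy above the minimum at the reactant end of the path at ωB97M-V/def2-TZVP//B3LYP-D3(BJ)/def2-SVP in the gas phase. Beside it stands a barrier of 30.6 kcal/mol in electronic energy above the minimum at the reactant end of the path at B3LYP-D3(BJ)/def2-SVP in the gas phase. The blind forecast of 27.0 kcal/mol for the barrier in electronic energy above the minimum at the reactant end of the path at B3LYP-D3(BJ)/def2-SVP in the gas phase was 3.6 kcal/mol too low.

B: How do the bonds move along the path as a whole?

A: The blind forecast that the path would run in one stage holds: along the path the bonds change in one stage.

B: And C9-C2 beyond the transition state?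

A: 72% into the stretch of the path in which the bonds change, the electronic energy at B3LYP-D3(BJ)/def2-SVP in the gas phase stands at 27.3 kcal/mol above the minimum at the reactant end of the path; C9-C2 is 2.28 Å long (bond order 0.24). At 72% of that stretch the path is not yet at its end: the energy there lies 38.5 kcal/mol above the minimum at the product end of the path. The step has a reaction energy of -11.2 kcal/mol in electronic energy between the minima at the two ends of the path at B3LYP-D3(BJ)/def2-SVP in the gas phase.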